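Which bonds have to be made and broken in `CC/[C:4]([CH+][CH:2]=[CH2:3])=[CH:5]\F>>CC[C:4]1=C[CH+:2][CH2:3][C@H:5]1F`? C3-C5 forms. C3-C2 drops to a single bond, C4-C5 drops to a single bond, and no bond breaks.

As drawn, from left to right, this step is a 4 pi electrocyclic ring closure of a pentadienyl cation.

What is the reactant? It is an open chain of five carbons, which runs C3, C2, an unlabelled central carbon, C4, C5. C3 is a methylene end, joined to C2 by a double bond. C2 bears one hydrogen and is joined to the central carbon. The central carbon bears one hydrogen and the formal positive charge. Its other neighbour is C4, which is joined to C5 by a double bond.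

What sits at the reacting atoms? C4 bears an ethyl group, and C5 bears a fluorine and a hydrogen. As drawn, the fluorine and the ethyl group stand cis across C4-C5. C2 and C3 carry hydrogens and no other substituent.

Which atoms meet? C3 and C5 are the two ends of the chain, so the new bond C3-C5 closes a ring.

What is new in the product? It is a five-membered carbocycle. C5 is now a ring carbon with a drawn configuration, bearing the fluorine and a hydrogen, and C3 is a ring methylene. The ring's one double bond joins C4, which still bears the ethyl group, to the formerly central carbon. The formal positive charge now stands on C2.

Counted from the reactant at its lowest located minimum: electronic energies, gas phase, geometries from B3LYP-D3(BJ)/def2-SVP throughout.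

This step's barrier is 13.0 kcal/mol at B3LYP/def2-SVP and 11.8 kcal/mol at B3LYP-D3(BJ)/def2-SVP: it moves by -1.2 kcal/mol.

The class's own record, 87 steps computed alike: a median move of -1.2 kcal/mol, eight of ten from -2.3 kcal/mol to -0.2 kcal/mol: this step lies inside that span.

Add the class's median to a barrier at B3LYP/def2-SVP: in eight of ten or more of these steps the sum lay within 1.1 kcal/mol of the barrier at B3LYP-D3(BJ)/def2-SVP; on a next step of the class allow for as much.

For this step too the sum came within the allowance: 11.8 kcal/mol, 0.0 kcal/mol from its barrier at B3LYP-D3(BJ)/def2-SVP; taken as it is, the barrier at B3LYP/def2-SVP misses that at B3LYP-D3(BJ)/def2-SVP by 1.2 kcal/mol; this step is itself among the 87 steps counted.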